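Which bonds, named by their atom labels, have to be made and broken in `C[n:3]1[n:9][c:4](-c2ccc(C#N)cc2)[o:1][c:2]1=O>>C[N-:3][N+:9]#[C:4]c1ccc(C#N)cc1.O=[C:2]=[O:1]`?

As drawn, from left to right, this step is a loss of carbon dioxide from a 1,3,4-oxadiazol-2(3H)-one to a nitrile imine.

Two bonds break: C4-O1 and N3-C2. No new bond joins atoms that are unconnected in the reactant. What remains to be told is where these two bonds lie and what becomes of the atoms they leave.

Where do the two bonds lie? Both belong to one five-membered ring. Going round it, N3 is joined to N9, N9 to C4, C4 to O1, O1 to C2, and C2 back to N3. The ring holds two adjacent nitrogen atoms, one oxygen atom and two carbon atoms. Breaking two of its bonds opens it at two places and divides it into two fragments.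

What sits at the reacting atoms? N3 carries a methyl group. C4 carries a phenyl ring with a cyano group in the para position. C2 is a carbonyl carbon, and its double bond goes to an unlabelled oxygen outside the ring. N9 and O1 carry no substituent. The methyl group, the phenyl ring and the cyano group stay as they are in the drawing of the products.

What is new in the two fragments? One fragment is carbon dioxide: C2-O1 rises to a double bond, and C2 now bears two double bonds to oxygen and nothing else. The other is an open chain of three atoms, with C4-N9 now a triple bond. N9 bears a formal positive charge, and N3, beside its methyl group, bears a formal negative charge, so this chain is neutral overall.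

B3LYP-D3(BJ)/def2-SVP, gas phase, for energies, geometries and harmonic frequencies alike; in this class one molecule passes through the saddle point, and both barriers count from the reactant at its lowest located minimum. Zero-point energy is what a molecule's vibrations keep at absolute zero; a barrier takes in its change from starting point to saddle point. The barrier goes from 55.7 kcal/mol in electronic energy to 52.4 kcal/mol with zero-point energy: by -3.3 kcal/mol. In the 83 reactions counted for this class the median correction is -3.3 kcal/mol, four in five from -3.6 kcal/mol to -3.0 kcal/mol. Among these reactions a correction of -3.3 kcal/mol brought the electronic barrier to the one with zero-point energy, within a margin of 0.3 kcal/mol, in at least four cases in five. Here: 55.7 kcal/mol less 3.3 kcal/mol leaves 52.4 kcal/mol, against 52.4 kcal/mol computed: 0.0 kcal/mol apart, inside the margin.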